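Problem. The reaction is `C[CH:7]([NH2:6])[CH2:8][CH:5]=O>>C[CH:7]=[CH2:8].O=[CH:5][NH2:6]`: one molecule, `CC(N)CC=O`, gives propene and formamide in a single step. How high is the barrier, and where between the two sides does the transition state stand? The convention comes next: energies are given in electronic energy at B3LYP-D3/TZVP in the gas phase, unless something else is named, and a barrier is counted from the reactant as the data set optimised it on its own. The energies are the RGD1 data set's own, at B3LYP-D3/TZVP; the set assigned the saddle point to this reaction with a trained classifier and reports no path followed from it at a DFT level; bond orders and charges are ours, at B3LYP-D3(BJ)/def2-SVP on the data set's geometries.

Solution. What has to be known at the outset of the reasoning is which bonds change, and the drawn structures settle that. In the reactant N6 is bonded to C7, C7 to C8, and C8 to the aldehyde carbon C5. In the products N6 is bonded to C5, and the carbon-carbon bond C7-C8 is drawn double. So N6-C5 forms, C8-C5 breaks, C7-N6 breaks, and C7-C8 rises to a double bond. No hydrogen changes its place between the two drawings. The four reacting atoms C7, C8, C5 and N6 form a ring of four atoms at the transition state.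

How high would one put the barrier from the structures alone? The forecaster reasoned that a four-centre reorganisation suits a closed-shell transition state poorly, so the barrier should be high. It reasoned that the nitrogen lone pair could donate into the carbonyl group as N6 approaches C5, which should soften the barrier somewhat. For this case the calculation gives a barrier of 56.7 kcal/mol in electronic energy at B3LYP-D3/TZVP in the gas phase (above the reactant as the data set optimised it on its own). On the height: the blind forecast of 54.0 kcal/mol for the barrier in electronic energy at B3LYP-D3/TZVP in the gas phase (above the reactant as the data set optimised it on its own) came out 2.7 kcal/mol too low.

What does the other side look like in energy? The calculation gives a reaction energy of 2.8 kcal/mol in electronic energy at B3LYP-D3/TZVP in the gas phase (between the molecules of the two sides, each as the data set optimised it on its own). For the way back it gives a 53.9 kcal/mol reverse barrier in electronic energy at B3LYP-D3/TZVP in the gas phase (above the separate products, each as the data set optimised it on its own).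

How long are the changing bonds at the saddle point? The forecaster expected C8-C5 to be strongly stretched. It expected the forming N6-C5 contact to be somewhat shorter than that, and it reasoned that nitrogen should assist at the carbonyl carbon. The calculated saddle point shows lengths of 1.55 Å for N6-C5 and 1.83 Å for C8-C5 and 2.03 Å for C7-N6 at the transition state. On the forming bond: the forecast of 1.95 Å for N6-C5 came out 0.40 Å too long. On the breaking carbon-carbon bond: the forecast of 2.15 Å for C8-C5 came out 0.32 Å too long.

Lengths alone do not say how far a bond has changed, so a second gauge is needed: by bond order is meant the Wiberg bond order in the IAO basis, by charge the IAO charge, at B3LYP-D3(BJ)/def2-SVP on the data set's geometries. On how far each has come: N6-C5 has made 67% of its change in bond order at the transition state, and C8-C5 has made 43% of its change in bond order. For the third bond, C7-N6 has made 60% of its change in bond order. Comparing two of them, at the transition state, N6-C5 is further along than C8-C5. Likewise, C7-N6 is further along than C8-C5 at the transition state. The two breaking bonds can be set side by side: the bond order of C7-N6 at the transition state, 0.41, is smaller than that of C8-C5, 0.57. The bond that becomes the alkene double bond shows a C7-C8 bond order of 1.26 at the transition state.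

Where do the charges sit in the ring? The calculation gives -0.48 e on N6 and 0.29 e on C5. On the two alkene carbons it gives -0.37 e on C8 and 0.05 e on C7.

What remains is the position of the saddle point. Over the bonds, the three forming and breaking bonds have made 57% of their change in bond order on average. As to its place between the two sides, the saddle point is central.

Answer: a barrier of 56.7 kcal/mol in electronic energy at B3LYP-D3/TZVP in the gas phase (above the reactant as the data set optimised it on its own); a central transition state.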